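Two trifluoromethyl groups and a chlorophenyl ring stand on or right next to the reacting atoms of this step: `FC(F)(F)[C:4]1=[C:2](C(F)(F)F)[C@:1]2(c3ccccc3Cl)O[C@H:6]1[CH:8]=[CH:7]2>>FC(F)(F)[c:4]1[c:2](C(F)(F)F)[c:1](-c2ccccc2Cl)o[cH:6]1.[CH:7]#[CH:8]`. The step drawn here, read from left to right, is a retro-Diels-Alder loss of an alkyne from a 7-oxanorbornadiene to a furan.

The reactant is a bridged bicycle with two bridgehead carbons, C1 and C6. Three bridges join them: a single oxygen atom, the double bond between C2 and C4, and the double bond between C7 and C8. The two bridgeheads carry different groups. C1 bears the chlorophenyl ring, whose chlorine stands on the ring carbon next to the point of attachment, while C6 bears one hydrogen. C2 and C4 each bear a trifluoromethyl group; C2 is bonded to C1, and C4 is bonded to C6. C7 and C8 bear one hydrogen each and nothing else; C7 is bonded to C1, and C8 is bonded to C6.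

Two bonds break, C1-C7 and C6-C8, both single as drawn. One of them joins the alkene bridge to the carbon with the aryl ring, the other to the carbon with the hydrogen. C7 and C8 leave as the alkyne `[CH:7]#[CH:8]`, in which C8-C7 rises to a triple bond. The oxygen stays bonded to C1 and C6, and what remains is the furan `FC(F)(F)[c:4]1[cH:6]o[c:1](-c2ccccc2Cl)[c:2]1C(F)(F)F`, whose ring holds C1, C2, C4, C6 and that oxygen. New in this ring are the double bonds C1-C2 and C4-C6, while C2-C4 drops to a single bond. Barriers from the reactant at its lowest located minimum, in electronic energy, in the gas phase, on geometries optimised at B3LYP-D3(BJ)/def2-SVP. From B3LYP-D3(BJ)/def2-SVP to B3LYP-D3(BJ)/def2-TZVP this step's barrier goes from 36.3 kcal/mol to 35.0 kcal/mol: by -1.3 kcal/mol. Its class, 193 steps computed alike, has a median of -1.6 kcal/mol for that change, with eight of ten from -2.4 kcal/mol to -1.2 kcal/mol: this step lies inside that span. For a next step of this class computed alike: add the class's median to the barrier at B3LYP-D3(BJ)/def2-SVP and allow for 0.8 kcal/mol: in eight of ten or more of these steps the sum lay that near the barrier at B3LYP-D3(BJ)/def2-TZVP. On this step itself 36.3 kcal/mol with the median added gives 34.7 kcal/mol, 0.3 kcal/mol from the 35.0 kcal/mol at B3LYP-D3(BJ)/def2-TZVP: within that allowance; taken as it is, the barrier at B3LYP-D3(BJ)/def2-SVP misses that at B3LYP-D3(BJ)/def2-TZVP by 1.3 kcal/mol; this step is itself among the 193 steps counted.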